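`C[CH:6]=[N+:2]=[N-:5].FC(F)[C:8]#[CH:3]`

Let us put the one change on the board: the group on C8 of the alkyne partner. In one member that group is difluoromethyl, `C#CC(F)F`, and in the other it is oxazol-2-yl, `C#Cc1ncco1`. The molecule they both meet is `CC=[N+]=[N-]`, the same in each. We draw the difluoromethyl member out with its labels: `C[CH:6]=[N+:2]=[N-:5].FC(F)[C:8]#[CH:3]>>C[C@@H:6]1[N:2]=[N:5][C:8](C(F)F)=[CH:3]1`. Reading across the arrow, C6-C3 forms, N5-C8 forms, and a ring of five atoms closes, with the methyl group on C6 and the varied group still on C8. The labels carry over to the oxazol-2-yl member. The varied group sits directly on an atom that takes on a new bond. C3, its neighbour across the triple bond, takes on the other one.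

We leave the questions open for now. How high is the barrier in each member? Does the change at C8 show up in the bond at C8, in the bond at C3, or in both? Do the two bonds keep the same balance? And where does each member end?

We start with the energy. Throughout, unless something else is named, an energy here is an electronic energy at ωB97M-V/def2-TZVP on geometries from B3LYP-D3(BJ)/def2-SVP in the gas phase and a barrier is counted from the separated molecules. In the calculation, going from the oxazol-2-yl member to the difluoromethyl member lowers the barrier in electronic energy above the separated molecules at ωB97M-V/def2-TZVP//B3LYP-D3(BJ)/def2-SVP in the gas phase by 1.5 kcal/mol, from 11.6 kcal/mol to 10.1 kcal/mol.

Now we go to the saddle point of each member and take the bonds one at a time. The group stands on C8. The bond to look at next is the one that C8 receives, N5-C8. In the optimised structures, N5-C8 at the transition state of the difluoromethyl member, 2.40 Å, is shorter than that bond at the transition state of the oxazol-2-yl member, 2.53 Å. We step one atom along the old triple bond to C3 and to the other forming bond. There, C6-C3 at the transition state of the difluoromethyl member, 2.23 Å, is longer than that bond at the transition state of the oxazol-2-yl member, 2.17 Å.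

How much of each new bond is present at these distances? For that we turn to bond orders: bond orders are Wiberg bond orders in the IAO basis, at B3LYP-D3(BJ)/def2-SVP. The mean share of their change in bond order that the two forming bonds have made at the transition state of the oxazol-2-yl member, 24%, and that at the transition state of the difluoromethyl member, 24%, are about the same. Which of the new bonds has come further in the oxazol-2-yl member? C6-C3 is further along than N5-C8 at the transition state of the oxazol-2-yl member. How evenly are the two bonds changing in each member? The synchronicity at the transition state of the oxazol-2-yl member, 0.67, is smaller than that at the transition state of the difluoromethyl member, 0.78. Where on the path do these saddle points stand, seen from the two ends? The transition state is early in both members.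

At the end of the step stand the two five-membered rings, and the reaction energy in electronic energy between the separate, relaxed molecules of the two sides at ωB97M-V/def2-TZVP//B3LYP-D3(BJ)/def2-SVP in the gas phase for the oxazol-2-yl member, -61.8 kcal/mol, and that for the difluoromethyl member, -62.6 kcal/mol, are about the same. For the barriers there is a second pair of values to set beside the one we began with: the barrier in electronic energy above the separated molecules at B3LYP-D3(BJ)/def2-SVP in the gas phase for the oxazol-2-yl member, 8.3 kcal/mol, is higher than that for the difluoromethyl member, 7.2 kcal/mol.

Does the C6-C3 distance at the transition state go with the barrier here?

In this pair the lower barrier in electronic energy above the separated molecules at ωB97M-V/def2-TZVP//B3LYP-D3(BJ)/def2-SVP in the gas phase goes with the longer C6-C3 distance at the transition state.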